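`C[c:8]1nc[cH:7][n:2][n:4]1.COB(OC)[C:1]#[CH:5]`

I have to make C8-C1 and C7-C5 and break C8-N4 and N2-C7 in `C[c:8]1nc[cH:7][n:2][n:4]1.COB(OC)[C:1]#[CH:5]>>COB(OC)[c:1]1[c:8](C)nc[cH:7][cH:5]1.[N:2]#[N:4]`. As drawn, from left to right, this step is a Diels-Alder reaction of a triazine or pyridazine with an alkyne in which dinitrogen leaves in the same kinetic step. From the saddle point the path followed at this level leads down to the aromatic ring and dinitrogen and passes the bicyclic adduct's geometry without stopping at a minimum. Partner A is `C[c:8]1nc[cH:7][n:2][n:4]1`, which bears N2, N4, C7 and C8, and partner B is `[CH:5]#[C:1]B(OC)OC`, which bears C1 and C5.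

I start with the ring of partner A. I count six ring atoms. C8 carries the methyl group and is bonded to N4. N4 is bonded to N2, and N2 is bonded to C7. C7 carries a hydrogen. So C8 and C7 are the two carbons that take up partner B, and N4 and N2 leave as dinitrogen.

Now partner B. C1 carries the boron with its two methoxy groups. C5 carries a hydrogen. C1 and C5 share the triple bond. So C1 goes to the methyl-bearing C8, and C5 goes to C7. In the new ring the boron group stands next to the methyl group.

The two ends differ, then. What are the four distances at the saddle point? Do the two new bonds close evenly?

The two ring bonds start out with a C8-N4 distance of 1.34 Å at the reactant end of the path and an N2-C7 distance of 1.33 Å. The optimised saddle point has lengths of 2.37 Å for C8-C1 and 1.97 Å for C7-C5 and 1.39 Å for C8-N4 and 1.39 Å for N2-C7 at the transition state.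

The bond orders are of Wiberg's kind, in the IAO basis and the charges are IAO charges, at B3LYP-D3(BJ)/def2-SVP. With that settled, how far has each bond come? The new bonds stand at a C7-C5 bond order of 0.45 at the transition state and a C8-C1 bond order of 0.27. On average the four forming and breaking bonds stand at 21% of their change in bond order, and the transition state is early. The path runs in two stages through a single transition state, with no minimum between them. As for the sequence, along the path C8-N4 lags behind C7-C5, and along the path N2-C7 and C8-N4 change together. The saddle point carries a single imaginary frequency of 516i cm-1, and of the stretching of the four forming and breaking bonds in the imaginary mode, C7-C5 makes up 74%.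

Which way do the frontier orbitals pair up? I compare both directions. The gap from the HOMO of partner B to the LUMO of partner A at B3LYP-D3(BJ)/def2-SVP, 5.6 eV, is smaller than the gap from the HOMO of partner A to the LUMO of partner B at B3LYP-D3(BJ)/def2-SVP, 6.0 eV.

Now the energy. Here the level is ωB97M-V/def2-TZVP//B3LYP-D3(BJ)/def2-SVP in the gas phase, energies are told in electronic energy and a barrier is measured from the complex of the two partners, save where something else is named. How high is the climb? The calculation gives a barrier of 28.2 kcal/mol in electronic energy above the complex of the two partners at ωB97M-V/def2-TZVP//B3LYP-D3(BJ)/def2-SVP in the gas phase. What does bending each partner cost? The electronic distortion energy of partner A at B3LYP-D3(BJ)/def2-SVP in the gas phase, 22.7 kcal/mol, is larger than that of partner B, 11.5 kcal/mol.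

Where does the step end, with the ring closed and dinitrogen gone? The computed end of the step is a reaction energy that comes to -86.8 kcal/mol in electronic energy between the minima at the two ends of the path at ωB97M-V/def2-TZVP//B3LYP-D3(BJ)/def2-SVP in the gas phase.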